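A: Take this step: `c1coc([C:9](/[CH:5]=[CH:3]/COC[CH:8]=[CH2:4])=[CH2:1])n1>>c1coc([C:9]2=[CH:5][C@H:3]3COC[C@H:8]3[CH2:4][CH2:1]2)n1`. C9 carries the five-membered ring with oxygen and nitrogen, and it stands on the chain C1, C9, C5, C3, where C1 is a methylene end. C3 and C8 each carry a methylene group, and one oxygen links those two methylene groups. C4 is the methylene end of the other carbon-carbon double bond, C8-C4.

B: Which bonds change as drawn?

A: C3-C8 and C1-C4 form, so two bonds form. C5-C9 rises to a double bond, while C3-C5, C9-C1 and C8-C4 each drop to a single bond. The product has a six-membered ring of C1, C9, C5, C3, C8 and C4, and a five-membered ring that holds the oxygen. The step drawn here, read from left to right, is an intramolecular Diels-Alder reaction.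

B: Where do the structures come from?

A: The saddle point and the minima on both sides were optimised at B3LYP-D3(BJ)/def2-SVP in gas phase, and every other level here is a single point on those structures. At the saddle point, the ring fusion is cis.

B: How high is the barrier at the level of the geometry? And what does each other level do to that number?

A: Start with the convention: unless the sentence names something else, read every energy as electronic energy at B3LYP-D3(BJ)/def2-SVP in the gas phase and every barrier as measured from the reactant at its lowest located minimum. Now take the next level: in electronic energy in the gas phase, the change from B3LYP-D3(BJ)/def2-SVP to PBE0-D3(BJ)/def2-SVP//B3LYP-D3(BJ)/def2-SVP lowers the barrier, counted from the reactant at its lowest located minimum, by 2.2 kcal/mol.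

B: And the third level?

A: For that one, in electronic energy in the gas phase, the change from B3LYP-D3(BJ)/def2-SVP to ωB97X-D/def2-TZVP//B3LYP-D3(BJ)/def2-SVP raises the barrier, counted from the reactant at its lowest located minimum, by 5.3 kcal/mol.

B: What are the barriers themselves?

A: Keeping the structures of the saddle point and of the minima on both sides as B3LYP-D3(BJ)/def2-SVP gave them, the barrier in electronic energy above the reactant at its lowest located minimum in the gas phase is 17.7 kcal/mol at B3LYP-D3(BJ)/def2-SVP, 15.5 kcal/mol at PBE0-D3(BJ)/def2-SVP and 23.0 kcal/mol at ωB97X-D/def2-TZVP.

B: And what does the whole step release or cost, level by level?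

A: The calculation assigns the step a reaction energy that comes to -40.9 kcal/mol between the reactant and the product, each at its lowest located minimum, in electronic energy at B3LYP-D3(BJ)/def2-SVP in the gas phase. Next comes a reaction energy that comes to -51.7 kcal/mol between the reactant and the product, each at its lowest located minimum, in electronic energy at PBE0-D3(BJ)/def2-SVP//B3LYP-D3(BJ)/def2-SVP in the gas phase. The third entry is a reaction energy that comes to -44.4 kcal/mol between the reactant and the product, each at its lowest located minimum, in electronic energy at ωB97X-D/def2-TZVP//B3LYP-D3(BJ)/def2-SVP in the gas phase.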